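Can you walk me through this step, from the left side of the arrow to the right?

Gladly, and we start at the reactant end of the path, with the structures. The step is drawn as `N#Cc1cc[nH:2][c:9](=[O:4])c1.[OH2:7]>>N#Cc1cc[n:2][c:9]([OH:4])c1.[OH2:7]`. Take the left side atom by atom. The six-membered ring carries a cyano group, and it holds the nitrogen N2 with its hydrogen H2. Next to N2 stands C9, and C9 bears the oxygen O4 by a double bond. The second partner is a water molecule, with its oxygen O7 and, among its two hydrogens, the named H7.

Now the right side. N2 has lost H2, O4 carries the former H7, and O7 holds the former H2 in a new water molecule. Reading the two sides against each other, two bonds form, H2-O7 and O4-H7, and two break, H2-N2 and O7-H7. C9-O4 drops to a single bond. N2 and O4 are both joined to C9, so the relay spans N2, C9 and O4. H2 goes from N2 to O7, and H7 goes from O7 to O4. The step drawn here, read from left to right, is a tautomerisation by a 1,3-proton shift over one relay molecule.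

Two conventions come next. Unless something else is named, barriers are counted from the complex of the two partners and given in electronic energy, in a conductor-like polarizable continuum model of water, at B3LYP-D3(BJ)/ma-def2-SVP (with p functions on hydrogen); the geometries were optimised in that medium too. Charges are IAO charges and bond orders are Wiberg bond orders in the IAO basis.

Now look at the four bonds around H2 and H7: H2-N2 and O7-H7 on one side, H2-O7 and O4-H7 on the other. 5% into the stretch of the path in which the bonds change, the electronic energy at B3LYP-D3(BJ)/ma-def2-SVP (with p functions on hydrogen) in a conductor-like polarizable continuum model of water stands at 1.5 kcal/mol above the complex of the two partners; H2-O7 is 1.73 Å long (bond order 0.11), O4-H7 is 1.68 Å long (0.13), H2-N2 is 1.04 Å long (0.77), O7-H7 is 0.99 Å long (0.74).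

How high is the barrier of this step? The calculation gives a barrier of 15.7 kcal/mol at B3LYP-D3(BJ)/ma-def2-SVP (with p functions on hydrogen) in a conductor-like polarizable continuum model of water, in electronic energy, above the complex of the two partners. Beside it stands a barrier of 16.6 kcal/mol at ωB97M-V/def2-TZVP//B3LYP-D3(BJ)/ma-def2-SVP (with p functions on hydrogen) in a conductor-like polarizable continuum model of water, in electronic energy, above the complex of the two partners.

Where on the path does the transition state lie? The transition state lies at 53% of the stretch of the path in which the bonds change. And how far have the four bonds come there, judged by their bond orders? Early or late is judged here by the bond orders: on average the four forming and breaking bonds have come 51% of their way at the transition state (early under 40%, late over 60%), which makes it central; the place on the way, in per cent of the stretch, is a second measure.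

Return to H2 between N2 and O7, and to H7 between O7 and O4. 53% into the stretch of the path in which the bonds change, the electronic energy at B3LYP-D3(BJ)/ma-def2-SVP (with p functions on hydrogen) in a conductor-like polarizable continuum model of water stands at 15.7 kcal/mol above the complex of the two partners; H2-O7 is 1.16 Å long (bond order 0.47), O4-H7 is 1.29 Å long (0.37), H2-N2 is 1.36 Å long (0.40), O7-H7 is 1.16 Å long (0.50). From the point at 53% of that stretch the energy has 10.9 kcal/mol yet to fall to the minimum at the product end of the path. The step comes with a reaction energy of 4.8 kcal/mol at B3LYP-D3(BJ)/ma-def2-SVP (with p functions on hydrogen) in a conductor-like polarizable continuum model of water, in electronic energy, between the minima at the two ends of the path.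

Do the bonds change together or one after the other? Along the path O4-H7 and O7-H7 change together. For H2, H2-O7 is half changed at 50% of the stretch of the path in which the bonds change, and H2-N2 is half changed at 50% of that stretch. Along the path the bonds change in one stage.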